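Notes to self on one fragmentation step. What the forecaster could see: the drawn structures, the list of bonds that change, the level and the medium. What it did not see: any number from the calculation.

The reaction is `CC(O)([C:9](O)=[O:1])[CH2:8][CH:5](C)[CH3:2]>>CC1(O)[C:9](O)([OH:1])[CH2:8]1.C[CH:5]=[CH2:2]`. The reactant `C[CH:5]([CH3:2])[CH2:8]C(C)(O)[C:9](=[O:1])O` carries a carboxylic acid group on a quaternary carbon that also bears a hydroxyl and a methyl group. Between reactant and products, C2-H2 breaks and O1-H2 forms. C5-C8 breaks and C8-C9 forms, which closes a small carbon ring in one product. The products are `CC1(O)[CH2:8][C:9]1(O)[OH:1]` and `[CH2:2]=[CH:5]C`. In the drawn structures C5-C2 rises to a double bond and C9-O1 drops to a single bond.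

Now the forecast, retold briefly. The forecaster pictured a retro-ene type fragmentation with the unusual feature that C8 closes onto C9. The forecaster argued that the cyclic arrangement at the saddle point would be poorly organised and that building the new small ring would be costly. It reasoned that C5-C8 is an ordinary, unactivated bond, so that stretching it enough for propene to leave should cost a great deal. From these points the forecaster expected a very demanding thermal barrier. On geometry, the forecaster expected C5-C8 to be clearly elongated at the saddle point. It thought that the transfer of H2 would have to support that cleavage, so H2 should sit roughly in the middle between C2 and O1. The forecaster judged bond breaking and hydrogen transfer to be about equally advanced, and it concluded that the transition state would be central.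

Next, what the calculation gives, geometry first. The reacting atoms form a ring of six atoms at the saddle point. The calculation puts C8-C9 at 1.81 Å and O1-H2 at 1.35 Å and C5-C8 at 2.52 Å and C2-H2 at 1.26 Å at the transition state.

A word on definitions for what comes next: bond orders are Wiberg bond orders in the IAO basis and charges are IAO charges, at B3LYP-D3(BJ)/def2-SVP on the data set's geometries. For the two forming bonds, the bond order of C8-C9 at the transition state, 0.57, is larger than that of O1-H2, 0.33. For the two breaking bonds, the bond order of C5-C8 at the transition state, 0.29, is smaller than that of C2-H2, 0.54. On how far the carbon skeleton has changed: C5-C8 has made 71% of its change in bond order at the transition state, and C8-C9 has made 61% of its change in bond order. On the hydrogen transfer: C2-H2 has made 44% of its change in bond order, and O1-H2 has made 39% of its change in bond order. So the breaking of C5-C8 is further along than the hydrogen transfer, whereas the forecaster had judged them about equally advanced. Over the whole set, the four forming and breaking bonds have made 54% of their change in bond order on average. The calculated charges on the hydrogen and its acceptor are 0.24 e on H2 and -0.50 e on O1.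

Now the energies, with the convention stated once: unless something else is named, an energy here is an electronic energy at B3LYP-D3/TZVP in the gas phase, and a barrier is counted from the reactant as the data set optimised it on its own. The RGD1 data set gives the energies, at B3LYP-D3/TZVP; ours, on the set's geometries, are the bond orders and charges, at B3LYP-D3(BJ)/def2-SVP; the set assigned the saddle point to this reaction with a trained classifier, and it reports no path followed from it at a DFT level. The calculation gives a 91.9 kcal/mol barrier in electronic energy at B3LYP-D3/TZVP in the gas phase (above the reactant as the data set optimised it on its own). For the two sides it gives a reaction energy of 60.1 kcal/mol in electronic energy at B3LYP-D3/TZVP in the gas phase (between the molecules of the two sides, each as the data set optimised it on its own). For the way back the calculation gives a reverse barrier in electronic energy at B3LYP-D3/TZVP in the gas phase (above the separate products, each as the data set optimised it on its own) that comes to 31.9 kcal/mol.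

Verdicts, item by item. On the barrier: the blind forecast of 70.0 kcal/mol for the barrier in electronic energy at B3LYP-D3/TZVP in the gas phase (above the reactant as the data set optimised it on its own) came out 21.9 kcal/mol too low. On the breaking carbon-carbon bond: the blind forecast of 2.20 Å for C5-C8 at the transition state came out 0.32 Å too short. On the new bond to hydrogen: the forecast of 1.30 Å for O1-H2 came out 0.05 Å too short, which counts as a hit. On the position of the saddle point: the blind forecast that the transition state would be central holds: this is a central transition state.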